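You asked me this: in `C[C:9]#[N+:4][CH-:1]/[CH:6]=[C:3](/Oc1ccccc1)[CH3:7]>>C/[CH:9]=[N:4]/[CH:1]=[CH:6]\[C:3](Oc1ccccc1)=[CH2:7]`, what does a change of the group on C3 do to the barrier?

Let me sharpen that into one question: when the group on C3 changes, which numbers of this step change with it, and by how much?

Start with the drawing and read the reactant atom by atom. C9 carries a methyl group and is joined by a triple bond to a positively charged nitrogen. That nitrogen is bonded to C1, which bears the negative formal charge. C1 is bonded to C6, C6 is joined to C3 by a double bond, and C3 holds two groups: the methyl carbon C7 and the group that varies. H7 is one of the three hydrogens on C7.

Now read the product. H7 has moved from C7 to C9, and no other atom has changed its place in the chain. One bond forms, H7-C9, and one bond breaks, H7-C7. The bonds along the chain answer to that shift: C7-C3 rises to a double bond, C3-C6 drops to a single bond, and C6-C1 rises to a double bond. The triple bond at the nitrogen is drawn as a double bond to C9 in the product, and both formal charges are gone. The skeleton stays an open chain from one side of the arrow to the other. Every member of the series does exactly this, with the same carbon giving up H7 and the same carbon taking it.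

What differs is the group on C3. Write down the other three reactants: the methoxycarbonyl member `C[C:9]#[N+][CH-:1]/[CH:6]=[C:3](\[CH3:7])C(=O)OC`, the dimethoxymethyl member `C[C:9]#[N+:4][CH-:1]/[CH:6]=[C:3](\[CH3:7])C(OC)OC` and the ethyl member `C[C:9]#[N+:4][CH-:1]/[CH:6]=[C:3](\[CH3:7])CC`. In each, the varied group is bonded directly to C3. C3 is the direct neighbour of C7, the carbon that loses H7, and three atoms, C6, C1 and the nitrogen, separate C3 from C9, the carbon that takes H7.

Sort the groups by the atom that they attach to C3. In the phenoxy group that atom is an oxygen, which carries a phenyl ring. In the other three it is a carbon, and those three carbons differ in turn. In the methoxycarbonyl group it has a double bond to one oxygen and a single bond to a second. In the dimethoxymethyl group it has single bonds to two oxygens and one hydrogen. In the ethyl group it holds two hydrogens and a methyl group, and the group contains no oxygen at all.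

So the first number to ask for is the height of the climb. How high is it in each member? Unless something else is named, an energy here is an electronic energy at ωB97M-V/def2-TZVP on geometries from B3LYP-D3(BJ)/def2-SVP in the gas phase and a barrier is counted from the minimum at the reactant end of the path. The calculation places the members in rising order of the barrier in electronic energy above the minimum at the reactant end of the path at ωB97M-V/def2-TZVP//B3LYP-D3(BJ)/def2-SVP in the gas phase: the phenoxy member, 13.2 kcal/mol, and the methoxycarbonyl member, 13.3 kcal/mol, and the ethyl member, 13.9 kcal/mol, and the dimethoxymethyl member, 14.1 kcal/mol, about the same. Their spread is a range of 0.9 kcal/mol between the lowest and the highest value of the barrier in electronic energy above the minimum at the reactant end of the path at ωB97M-V/def2-TZVP//B3LYP-D3(BJ)/def2-SVP in the gas phase in the series. Beside that stands a range of 1.5 kcal/mol between the lowest and the highest value of the barrier in electronic energy above the minimum at the reactant end of the path at B3LYP-D3(BJ)/def2-SVP in the gas phase in the series.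

Now take the other quantities one at a time, and keep each beside that order as you read. Begin with the two ends of the path. How much energy does the step release in each member, and in which order do the members fall? In rising order of the reaction energy in electronic energy between the minima at the two ends of the path at ωB97M-V/def2-TZVP//B3LYP-D3(BJ)/def2-SVP in the gas phase: the phenoxy member, -24.8 kcal/mol, and the ethyl member, -24.1 kcal/mol, about the same; the dimethoxymethyl member, -22.7 kcal/mol; the methoxycarbonyl member, -20.7 kcal/mol. Read that list against the list of barriers, member by member, before you go on.

Next comes the saddle point itself, and for the wording from here on, by bond order is meant the Wiberg bond order in the IAO basis, by charge the IAO charge, at B3LYP-D3(BJ)/def2-SVP. Where does H7 stand between C7 and C9 at the top of the climb? The transition state is central in all four members. Length by length, the optimised structures have lengths of 1.45 Å for H7-C9 and 1.30 Å for H7-C7 at the transition state of the phenoxy member and lengths of 1.42 Å for H7-C9 and 1.30 Å for H7-C7 at the transition state of the methoxycarbonyl member. Then come lengths of 1.43 Å for H7-C9 and 1.30 Å for H7-C7 at the transition state of the ethyl member and lengths of 1.42 Å for H7-C9 and 1.31 Å for H7-C7 at the transition state of the dimethoxymethyl member.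

Now compare the two bonds within a single member. H7-C7 and H7-C9 are about equally far along at the transition state of the phenoxy member, and at the transition state of the dimethoxymethyl member, H7-C7 and H7-C9 are about equally far along. Turning to the other two, H7-C7 and H7-C9 are about equally far along at the transition state of the methoxycarbonyl member, and at the transition state of the ethyl member, H7-C7 and H7-C9 are about equally far along.

The remaining quantity is charge, taken atom by atom along the three atoms of the shift. What does C9, the atom receiving H7, carry in each member? In rising order of the charge on C9 at the transition state: the phenoxy member, 0.02 e, and the dimethoxymethyl member, 0.03 e, and the ethyl member, 0.03 e, about the same; the methoxycarbonyl member, 0.07 e. And what of C7, the atom giving H7 up? The computed values there are a charge of -0.39 e on C7 at the transition state of the phenoxy member and a charge of -0.34 e on C7 at the transition state of the methoxycarbonyl member. Beside them stand a charge of -0.37 e on C7 at the transition state of the ethyl member and a charge of -0.36 e on C7 at the transition state of the dimethoxymethyl member.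

That leaves the atom in motion. What does H7 itself carry on its way between the two carbons? The calculation assigns a charge of 0.13 e on H7 at the transition state of the phenoxy member and a charge of 0.12 e on H7 at the transition state of the methoxycarbonyl member. The other two members come with a charge of 0.12 e on H7 at the transition state of the ethyl member and a charge of 0.12 e on H7 at the transition state of the dimethoxymethyl member.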